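The reaction as drawn for the oxazol-2-yl member is `C[C:3](=[CH2:6])[C:2](Cl)=[CH2:5].c1coc([CH:8]=[O:7])n1>>C[C:3]1=[C:2](Cl)[CH2:5][O:7][C@@H:8](c2ncco2)[CH2:6]1`. In the diene `[CH2:6]=[C:3](C)[C:2](=[CH2:5])Cl`, C2 carries the chlorine and C3 the methyl group, while C5 and C6 are the two methylene ends. The aldehyde supplies its carbonyl pair, C8 and O7. Two new bonds form, C6-C8 and C5-O7, and they close a ring of six atoms that holds the oxygen. C3-C2 rises to a double bond, and C6-C3, C2-C5 and C8-O7 each drop to a single bond.

The two members differ in the group on C8: the oxazol-2-yl ring of `[O:7]=[CH:8]c1ncco1`, joined through the ring carbon that lies between its nitrogen and its oxygen, and the difluoromethyl group of `[O:7]=[CH:8]C(F)F`. That places the change directly on a reacting atom, the carbon that takes up the new bond C6-C8.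

The forecaster reasoned that the rate would be set mainly by how electron-poor the carbonyl was. It reasoned that the difluoromethyl group would pull density out of the carbonyl by induction and would offer no conjugation to sacrifice. The forecaster judged that the oxazol-2-yl ring would also withdraw density through its nitrogen, but that its conjugation with the carbonyl would stabilise the aldehyde. That conjugation should be largely lost as C8 rehybridises, which should raise the barrier relative to a purely inductive acceptor. The forecaster concluded that the difluoromethyl aldehyde would have the lower barrier, and it also guessed the size of the gap.

Here the level is ωB97M-V/def2-TZVP//B3LYP-D3(BJ)/def2-SVP in the gas phase, energies are told in electronic energy and a barrier is measured from the separated molecules, save where something else is named. The blind forecast that the difluoromethyl member would have the lower barrier holds: the barrier in electronic energy above the separated molecules at ωB97M-V/def2-TZVP//B3LYP-D3(BJ)/def2-SVP in the gas phase for the oxazol-2-yl member, 21.3 kcal/mol, is higher than that for the difluoromethyl member, 18.6 kcal/mol. Concerning the size of the gap, the blind forecast of 2.5 kcal/mol for the gap by which the difluoromethyl member would lie below the other, both barriers taken in electronic energy above the separated molecules at ωB97M-V/def2-TZVP//B3LYP-D3(BJ)/def2-SVP in the gas phase, came out 0.2 kcal/mol too small, which counts as a hit. Between the two members, the barrier in electronic energy above the separated molecules at ωB97M-V/def2-TZVP//B3LYP-D3(BJ)/def2-SVP in the gas phase of the oxazol-2-yl member lies 2.7 kcal/mol above that of the difluoromethyl member.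

At each transition state the reacting atoms form a ring of six atoms, in the endo shape. The group stands on C8. The bond to ask about next is C6-C8, with C5-O7 as its partner at the other end of the aldehyde. The charges are IAO charges and the bond orders are of Wiberg's kind, in the IAO basis, at B3LYP-D3(BJ)/def2-SVP. For the difluoromethyl member, C6-C8 is further along than C5-O7 at the transition state of the difluoromethyl member.

How evenly do the two forming bonds change in each member? In the calculation, the synchronicity at the transition state of the difluoromethyl member, 0.80, is smaller than that at the transition state of the oxazol-2-yl member, 0.94. Across the pair, the two members are about the same in the mean share of their change in bond order that the two forming bonds have made, the charge on C6, the charge on C5, the charge on C8 and the charge on O7, all at the transition state.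

Where does the step end, once the new ring has closed? For the two products, the reaction energy in electronic energy between the separate, relaxed molecules of the two sides at ωB97M-V/def2-TZVP//B3LYP-D3(BJ)/def2-SVP in the gas phase for the oxazol-2-yl member, -30.8 kcal/mol, is higher than that for the difluoromethyl member, -36.0 kcal/mol.

The pair can be read once more from the method that supplied the geometries: the barrier in electronic energy above the separated molecules at B3LYP-D3(BJ)/def2-SVP in the gas phase for the oxazol-2-yl member, 16.2 kcal/mol, is higher than that for the difluoromethyl member, 12.0 kcal/mol.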